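In this case the forecaster could see the structures, the bonds that change, the level of theory, the medium and what was asked. It could see nothing of the calculation, neither an energy nor a distance. The reaction as drawn is `[Cl:9][c:6]1c(cc(cn1)N1[C@@H]2CN[C@@H](C2)C1)OC.c1n[n-:2]cc1>>[C@H]12CN[C@@H](C2)CN1c1cn[c:6](-[n:2]2cccn2)c(OC)c1.[Cl-:9]`. What happens here is an attack of an anion at an aromatic carbon that carries a halogen. The substrate holds a six-membered ring with one ring nitrogen, and C6 stands between that nitrogen and the carbon that bears the methoxy group. C6 also bears Cl9. The ring carbon opposite C6 bears a bridged bicyclic amino group, whose other nitrogen carries a hydrogen. The pyrazolide is a five-membered ring with two adjacent nitrogens, and N2 carries the formal negative charge. Between the two sides of the equation, C6-N2 forms and C6-Cl9 breaks, and Cl9 appears as the chloride anion.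

The forecaster reasoned that the ring nitrogen next to C6 would activate the site. It argued that the other substituents would work against it. The amino group para to C6 was thought to push electron density into the positions that must accept charge. The forecaster expected only a modest inductive benefit from the methoxy group. The forecaster judged the pyrazolide a weak nucleophile because its charge was delocalised over two nitrogens and the ring. The forecaster assumed that the two partners would bind well and that this binding would raise the barrier further. It expected the ring and the stabilised nucleophile to push the barrier upward in the gas phase. The forecaster reasoned that a poor ring acceptor and a moderately good leaving group would give a transition state with the new bond substantially formed and C6-Cl9 stretched beyond its normal length.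

OrbMol v2 (a neural network potential) gave both geometries and energies. Energies are gas-phase electronic energy, counted from the complex of the two partners. The height of the step is the question to take up here. The computation returns a 37.5 kcal/mol barrier. The blind guess of 20.0 kcal/mol for the barrier lay 17.5 kcal/mol too low. The step as a whole shows a reaction energy that comes to -25.6 kcal/mol between the minima at either end, the products lying together as one complex. The barrier is counted from a single conformer and arrangement of the partners, and a lower one may exist.

Now the geometry. The charges and the Wiberg bond orders stem from GFN2-xTB. The new bond is the next thing to look at. The product has C6-N2 at 1.43 Å at the path's product end. The transition state carries a bond order of 0.51 for C6-N2 in the transition structure, with C6-N2 of length 1.81 Å at the saddle. The forecast of 1.83 Å for C6-N2 proved 0.02 Å too long.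

The bond to chlorine remains. The reactant has a C6-Cl9 length of 1.75 Å at the reactant end. The computed saddle point shows a bond order of 0.89 for C6-Cl9 in the transition structure, with C6-Cl9 at 1.80 Å in the transition state. The forecast of 2.13 Å for C6-Cl9 lay 0.33 Å too long. The potential imitates ωB97M-V/def2-TZVPD. The energy of the saddle point was lowered by three tenths of a kcal/mol, to match DFT on similar steps.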